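`O=c1o[cH:4][cH:3][c:6](-c2ccccc2)[cH:7]1.[CH:8]#[CH:2]>>O=C1O[C@@H:4]2[CH:3]=[C:6](c3ccccc3)[C@H:7]1[CH:8]=[CH:2]2`

`O=c1o[cH:4][cH:3][c:6](-c2ccccc2)[cH:7]1.FC(F)(F)[C:8]#[CH:2]>>O=C1O[C@@H:4]2[CH:3]=[C:6](c3ccccc3)[C@H:7]1[C:8](C(F)(F)F)=[CH:2]2`

One class holds both reactions shown: taken from left to right as drawn, either one is a Diels-Alder reaction of a 2-pyrone with an alkyne.

The trifluoromethyl member has a trifluoromethyl group on C8 where the hydrogen member has a hydrogen atom, and that is the single change between the two drawings. In both members the left-hand side holds two separate molecules: a six-membered pyrone ring with a phenyl group on C6, and an alkyne whose two carbons are C8 and C2. In the hydrogen member each alkyne carbon bears a hydrogen atom; in the trifluoromethyl member C2 bears a hydrogen atom and C8 bears the trifluoromethyl group. The right-hand side of each member is one molecule. Two bonds form, C7-C8 and C4-C2, and they join the alkyne carbons to the pyrone ring. A new carbon ring closes through C4, C3, C6, C7, C8 and C2, and the ester link of the pyrone, made up of the carbonyl carbon and the ring oxygen, spans C7 and C4 as a bridge. The triple bond C8-C2 is a double bond on the right-hand side. C3-C4 drops to a single bond, C7-C6 drops to a single bond, and C6-C3 rises to a double bond. The changed group sits directly on C8 on each side: on the left on an alkyne carbon, on the right on a carbon of the double bond C8-C2. C8 is an end of the new bond C7-C8, and C2, an end of the new bond C4-C2, is next to the carbon that carries the group.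

A reaction energy is, for both members, the difference between the separate, relaxed molecules of the two sides, left-hand side subtracted from right-hand side; the structures of reactants and products were optimised once, in the gas phase, and both media use them; what is compared throughout is the electronic reaction energy at B3LYP-D3(BJ)/def2-SVP; which member has the lower, that is the more negative, reaction energy is said only for differences above 1.0 kcal/mol.

In the gas phase the reaction energy of the hydrogen member is -39.1 kcal/mol and that of the trifluoromethyl member -45.3 kcal/mol: a difference of 6.2 kcal/mol, and the trifluoromethyl member lies lower.

Taken in a conductor-like polarizable continuum model of acetonitrile, the reaction energy is -36.6 kcal/mol in the hydrogen member's case and -43.8 kcal/mol in the trifluoromethyl member's: a difference of 7.2 kcal/mol, and the trifluoromethyl member lies lower.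

The difference, the trifluoromethyl member's reaction energy less the hydrogen member's, is itself a reaction energy: that of a formal exchange, the trifluoromethyl member's reaction run forwards and the hydrogen member's run backwards.

Putting the conductor-like model of acetonitrile in place of the gas phase shifts the hydrogen member's reaction energy by +2.5 kcal/mol and the trifluoromethyl member's by +1.5 kcal/mol; with its sign, the difference is -6.2 kcal/mol before and -7.2 kcal/mol after the change, 1.0 kcal/mol apart.

Within the class (533 counted pairs from 315 reactions), a pair's difference changes by a median of 0.5 kcal/mol, against 2.0 kcal/mol for a reaction energy alone, both as sizes; in eight pairs out of ten the change is 0.9 kcal/mol or less; 414 pairs can be ranked in the gas phase, and in the conductor-like model of acetonitrile the ranking is unchanged in 383, reversed in none and lost, as too close, in 31; that count includes this pair.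

Looking ahead to the next pair of this class, the difference in the gas phase is kept as the estimate in the conductor-like model of acetonitrile, with 0.9 kcal/mol either way covering eight cases out of ten; the ranking is kept in 383 of 414 ranked pairs; one reaction energy alone shifts by 2.0 kcal/mol in the median, at least double the 0.5 kcal/mol of a difference; what is measured is the change of medium, not the error of the continuum model.

Held against that rule, this pair's difference changes by 1.0 kcal/mol, outside the rule's 0.9 kcal/mol; the trifluoromethyl member stays the lower member, in the gas phase and in the conductor-like model of acetonitrile.

How often such an estimate holds was counted on some computed cases of the class; for further cases it may hold less often.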